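Let us draw the bromo member on the board: `C/[N+:2]([CH2-:5])=[CH:9]\[C:7](C)=O.Br[C:10]#[CH:1]>>C[N:2]1[CH2:5][C:10](Br)=[CH:1][C@@H:9]1[C:7](C)=O`. On the left we have `[CH2-:5]/[N+:2](C)=[CH:9]/[C:7](C)=[O:4]`, with a bare methylene at C5, a methyl group on N2 and an acetyl group on C9. Its partner `[CH:1]#[C:10]Br` carries the bromine directly on C10 and a hydrogen on C1. Two bonds form, C9-C1 and C5-C10. The product `C[C:7](=O)[C@H:9]1[CH:1]=[C:10](Br)[CH2:5][N:2]1C` has a five-membered ring. The other member keeps all of this and puts a trifluoromethyl group in place of the bromine, as in `[CH:1]#[C:10]C(F)(F)F`. The one change sits on C10, an atom that gains a bond in the step.

What should that swap do? The forecaster reasoned that the filled orbital of the ylide would feed the empty orbital of the alkyne. It reasoned that the reaction should speed up as the alkyne grew poorer in electrons. The forecaster expected the trifluoromethyl group to lower the acceptor orbital, with no lone pairs to push back. Bromine was expected to withdraw too, but its lone pairs would donate back into the triple bond. The forecaster thought its electron cloud would also add some repulsion at the forming C5-C10 bond. The forecaster concluded that the trifluoromethyl member would have the lower barrier, and it judged how wide the gap would be.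

Here the level is ωB97M-V/def2-TZVP//B3LYP-D3(BJ)/def2-SVP in the gas phase, energies are told in electronic energy and a barrier is measured from the separated molecules, save where something else is named. On the ordering of the two members, the blind forecast that the trifluoromethyl member would have the lower barrier holds: the barrier in electronic energy above the separated molecules at ωB97M-V/def2-TZVP//B3LYP-D3(BJ)/def2-SVP in the gas phase for the trifluoromethyl member, -1.6 kcal/mol, is lower than that for the bromo member, 3.5 kcal/mol. The blind forecast of 2.5 kcal/mol for the gap by which the trifluoromethyl member would lie below the other, both barriers taken in electronic energy above the separated molecules at ωB97M-V/def2-TZVP//B3LYP-D3(BJ)/def2-SVP in the gas phase, came out 2.6 kcal/mol too small. Across the swap on C10, the barrier in electronic energy above the separated molecules at ωB97M-V/def2-TZVP//B3LYP-D3(BJ)/def2-SVP in the gas phase of the bromo member lies 5.1 kcal/mol above that of the trifluoromethyl member.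

Now we look at each transition state. The bond orders are of Wiberg's kind, in the IAO basis, at B3LYP-D3(BJ)/def2-SVP. The transition state is early in both members. The varied group stands on C10. The bond to ask about is C5-C10, and then C9-C1. How far have they come in each member? The two members are about the same in the mean share of their change in bond order that the two forming bonds have made, the share of its change in bond order that C9-C1 has made and the share of its change in bond order that C5-C10 has made, all at the transition state. Within the trifluoromethyl member, at the transition state of the trifluoromethyl member, C5-C10 and C9-C1 are about equally far along. How evenly do the two bonds change across the pair? The synchronicity at the transition state of the trifluoromethyl member, 0.96, is larger than that at the transition state of the bromo member, 0.87.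

Where does the step end? The reaction energy in electronic energy between the separate, relaxed molecules of the two sides at ωB97M-V/def2-TZVP//B3LYP-D3(BJ)/def2-SVP in the gas phase for the trifluoromethyl member, -82.7 kcal/mol, and that for the bromo member, -82.0 kcal/mol, are about the same. One more pair of barriers goes on the board: the barrier in electronic energy above the separated molecules at B3LYP-D3(BJ)/def2-SVP in the gas phase for the trifluoromethyl member, -4.4 kcal/mol, is lower than that for the bromo member, 0.6 kcal/mol.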